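`O=[C:9]=[CH:5]F.CC(C)[CH:3]=[O:1]>>CC(C)[C@H:3]1[C@@H:5](F)[C:9](=O)[O:1]1`

`C[CH:5]=[C:9]=O.CC(C)[CH:3]=[O:1]>>CC(C)[C@H:3]1[C@@H:5](C)[C:9](=O)[O:1]1`

The two reactions drawn here belong to one class: read from left to right, each is a [2+2] cycloaddition of a ketene with a carbonyl compound to a beta-lactone.

Both reactions use one and the same aldehyde, with an isopropyl group on its carbonyl carbon C3 and O1 as its carbonyl oxygen. The other molecule in each is a ketene: C9 is the central carbon, doubly bonded to C5 on one side and to an oxygen on the other. The bond changes are shared as well: C5-C3 forms and C9-O1 forms, while C5-C9 drops to a single bond and C3-O1 drops to a single bond. The one group that differs stands on C5, an atom that gains a bond: the fluoro member has a fluorine atom there, the methyl member a methyl group. Each product is a lactone whose four-membered ring holds three carbons and one oxygen. The fluorine or methyl group ends up on the ring carbon next to the carbonyl group, and the isopropyl group on the ring carbon bonded to the ring oxygen.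

Each structure is optimised at B3LYP-D3(BJ)/def2-SVP, and the harmonic frequencies are computed on it at the same level; the level B3LYP-D3(BJ)/def2-SVP and the gas phase hold for every barrier here; for either member a barrier is the height above the separated molecules; gaps of 1.0 kcal/mol or less are left uncalled; the free energies are for 298.15 K, each molecule taken as an ideal gas at 1 atm; two freely moving molecules have become one body at the saddle point, which trades translation and rotation for vibration, and the free energy counts this trade where the electronic energy does not.

For the fluoro member the barrier in electronic energy is 12.6 kcal/mol, for the methyl member it is 19.9 kcal/mol: the two lie 7.3 kcal/mol apart, and the fluoro member has the lower barrier.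

The fluoro member's barrier stands at 27.8 kcal/mol and the methyl member's at 34.0 kcal/mol in free energy: the two lie 6.2 kcal/mol apart, and the fluoro member has the lower barrier.

From electronic energy to free energy the fluoro member's barrier moves by +15.2 kcal/mol and the methyl member's by +14.1 kcal/mol; the gap between the two, counted as the methyl member's barrier less the fluoro member's, changes from +7.3 kcal/mol to +6.2 kcal/mol, by 1.1 kcal/mol.

Taking the counted pairs of the class together, 461 pairs of 357 reactions, 14.1 kcal/mol is the median size of a barrier's move and 0.3 kcal/mol that of a gap's; eight of ten gaps move by 0.8 kcal/mol or less; the order that is called in electronic energy, in 338 pairs, stands in free energy in 325, is turned round in none and is too close to call in 13; this pair is among those counted.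

If a further pair of this class is in question, the gap in free energy is estimated as the gap in electronic energy, plus or minus 0.8 kcal/mol in eight cases of ten; against a gap's 0.3 kcal/mol, a barrier's own median move is 14.1 kcal/mol: twice as much or more; how true the harmonic treatment is lies outside these numbers.

This pair's gap moves by 1.1 kcal/mol, beyond the 0.8 kcal/mol that eight of ten keep; the order of the two holds, with the fluoro member the lower in electronic energy as in free energy.

How often such an estimate holds was counted on some computed cases of the class; for further cases it may hold less often.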